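`CC[C@@:3]1(C2CC2)[CH2:7][C:1](=O)[O:8]1>>CC[C:3](C1CC1)=[CH2:7].O=[C:1]=[O:8]`

`CC[C@:3]1(c2cccc([N+](=O)[O-])c2)[CH2:7][C:1](=O)[O:8]1>>CC[C:3](c1cccc([N+](=O)[O-])c1)=[CH2:7].O=[C:1]=[O:8]`

The two reactions drawn here belong to one class: read from left to right, each is a loss of carbon dioxide from a beta-lactone ([2+2] cycloreversion to an alkene).

One group separates the two structures: the substituent on C3, a cyclopropyl ring in the cyclopropyl member and a 3-nitrophenyl ring in the 3-nitrophenyl member. The cyclopropyl ring is a three-membered carbocycle joined to C3 through one of its carbons. The 3-nitrophenyl ring is a benzene ring joined to C3 through one of its carbons, with a nitro group in the meta position. Each reactant contains a four-membered ring of C3, C7, C1 and O8. C1 is a carbonyl carbon, C7 is a methylene carbon between C1 and C3, and O8 is the ring oxygen that joins C1 to C3. Besides O8, C7 and the varied group, C3 carries an ethyl group.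

In both reactions C7-C1 breaks and C3-O8 breaks, and no bond forms between atoms that were apart. C3-C7 rises to a double bond, as does O8-C1. The varied group thus stands directly on a reacting atom, one that loses a bond to O8. The products are carbon dioxide, built from C1, O8 and the carbonyl oxygen, and an alkene in which C7 is a methylene end and C3 keeps the ethyl group and the varied group.

No lower barrier is named where the two lie within 1.0 kcal/mol; no structure is optimised anew for either level: the geometries are those of B3LYP-D3(BJ)/def2-SVP; the zero of both barriers is the reactant at its lowest located minimum; all barriers here are electronic energies in the gas phase.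

The cyclopropyl member comes to a barrier of 31.4 kcal/mol at B3LYP-D3(BJ)/def2-SVP, the 3-nitrophenyl member to one of 34.1 kcal/mol; the gap is 2.7 kcal/mol, and the lower barrier is the cyclopropyl member's.

At B3LYP-D3(BJ)/def2-TZVP the calculation gives 26.7 kcal/mol for the cyclopropyl member and 30.2 kcal/mol for the 3-nitrophenyl member: the two lie 3.5 kcal/mol apart, and the cyclopropyl member has the lower barrier.

The cyclopropyl member's barrier moves by -4.7 kcal/mol from B3LYP-D3(BJ)/def2-SVP to B3LYP-D3(BJ)/def2-TZVP, the 3-nitrophenyl member's by -3.9 kcal/mol; with its sign, as the 3-nitrophenyl member's barrier less the cyclopropyl member's, the gap reads +2.7 kcal/mol and then +3.5 kcal/mol: a move of 0.8 kcal/mol.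

Across 196 counted pairs of 106 reactions in this class, a gap moves by 0.5 kcal/mol in the median where a barrier moves by 3.4 kcal/mol (sizes alone), and by 1.0 kcal/mol or less in eight pairs of ten; 151 of the pairs have a gap that is called at B3LYP-D3(BJ)/def2-SVP: at B3LYP-D3(BJ)/def2-TZVP the order is kept in 140 of these, turned round in none and too close to call in 11; this pair is one of those counted.

With a further pair of the class in view, the gap at B3LYP-D3(BJ)/def2-SVP stands for the gap at B3LYP-D3(BJ)/def2-TZVP, give or take 1.0 kcal/mol in eight cases of ten; a single barrier is another matter: its median move, 3.4 kcal/mol, is at least twice the gap's, 0.5 kcal/mol; these numbers leave aside how near either level comes to the truth.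

This pair's gap moves by 0.8 kcal/mol, within the 1.0 kcal/mol that eight of ten keep; the cyclopropyl member has the lower barrier at B3LYP-D3(BJ)/def2-SVP and at B3LYP-D3(BJ)/def2-TZVP alike: the order holds.

How often such an estimate holds was counted on some computed cases of the class; for further cases it may hold less often.

On the same geometries the more reliable ωB97M-V/def2-TZVP gives barriers of 35.6 kcal/mol for the cyclopropyl member and 39.5 kcal/mol for the 3-nitrophenyl member.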